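`C/[N:5]=[N+:8](\C)[N-:2]C(=O)CC#N.CO[C:4]#[CH:6]`

The ring of atoms in which the bonds change has five members, N2, N8, N5, C6 and C4, three nitrogens from one molecule and two carbons from the other: `C/[N:5]=[N+:8](\C)[N-:2]C(=O)CC#N.CO[C:4]#[CH:6]>>CO[C:4]1=[CH:6][N:5](C)[N:8](C)[N:2]1C(=O)CC#N`. The step drawn here, read from left to right, is a 1,3-dipolar cycloaddition of an azimine to an alkyne.

On the left stand two molecules. The azimine `C/[N:5]=[N+:8](\C)[N-:2]C(=O)CC#N` is an open chain of three nitrogens, drawn with a positive formal charge on the middle atom N8 and a negative formal charge on the terminal atom N2. A methyl group sits on N5 and another on N8. N2 bears the cyanoacetyl group: its carbonyl carbon is bonded to N2, and a methylene links that carbonyl to the cyano group. The alkyne `[CH:6]#[C:4]OC` is methoxyacetylene, in which C4 carries the methoxy group and C6 is the terminal carbon with its hydrogen. On the right stands one molecule, `CO[C:4]1=[CH:6][N:5](C)[N:8](C)[N:2]1C(=O)CC#N`, a neutral five-membered ring with the three nitrogens in a row and the two carbons side by side. Two bonds form: N5-C6 joins one end of the nitrogen chain to the terminal alkyne carbon, and N2-C4 joins the acylated end to the methoxy-bearing carbon. No pair of atoms loses its bond. N5-N8, drawn double on the left, drops to a single bond. C6-C4, drawn triple on the left, is a double bond on the right. The formal charges on N8 and N2 are gone from the drawing.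

The two reaction energies told here are taken between the separate, relaxed molecules of the two sides, as the product side's energy less the reactant side's; the class is one in which two molecules become one; everything here is at B3LYP-D3(BJ)/def2-SVP in the gas phase, the geometries and harmonic frequencies too. This step's reaction energy is -67.2 kcal/mol in electronic energy and -62.9 kcal/mol with zero-point energy: a correction of +4.3 kcal/mol. Zero-point energy is what vibrations hold even at absolute zero; two molecules end as one, so free motion has turned into further vibrations, and the product side holds more zero-point energy. Taking every class together, over 22,029 computed steps in which two molecules become one, none larger than 28 non-hydrogen atoms, the corrections centre on a median of +4.5 kcal/mol, with four in five between +3.4 kcal/mol and +5.6 kcal/mol; so a step of no known class is estimated by its electronic reaction energy plus 4.5 kcal/mol, with 1.1 kcal/mol as the margin. That count is mostly of cycloadditions, though, and a whole class of any kind can lie outside its margin. +4.1 kcal/mol is the median correction of 413 counted steps of this one class; four in five of them lie from +3.6 kcal/mol to +4.5 kcal/mol; the step told here stands inside that range. On a further step of the class the estimate of the reaction energy with zero-point energy is its electronic reaction energy plus 4.1 kcal/mol, give or take 0.5 kcal/mol (how far that range reaches from its median); the two margins come from how far the corrections scatter; the error of the level itself is in neither. For this step the coarser estimate is -62.7 kcal/mol, the computed value -62.9 kcal/mol: 0.2 kcal/mol away, inside the coarser rule's margin of 1.1 kcal/mol. With the class known, -67.2 kcal/mol plus 4.1 kcal/mol comes to -63.1 kcal/mol, which leaves 0.2 kcal/mol to the computed -62.9 kcal/mol, inside the class's margin of 0.5 kcal/mol; here the two rules come equally near.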